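Student: How close can somebody come to the transition state of this ethyl shift who sees only the drawn structures?

Tutor: Let us begin with what the forecaster could see, and what not. It had the two structures, the list of bonds that change, and the level and medium of the calculation. It had no energy, no length and no charge from the calculation itself. The reactant is `CC[N@@H+]1N[C-]1C`, written with labels as `C[C-:4]1N[N@H+:5]1[CH2:6]C`. It is a three-membered ring of one carbon and two nitrogen atoms. The ring carbon C4 is drawn with a negative formal charge and bears a methyl group. Its ring neighbour N5 is drawn with a positive formal charge and bears a hydrogen and the ethyl group, whose methylene carbon is C6. The product is `C[CH2:6][C:4]1(C)N[NH:5]1`, in which the same ring is drawn with no formal charges, and in which C4 carries both the methyl and the ethyl group. Two bonds change: C6-N5 breaks and C4-C6 forms. The ethyl group moves from one ring atom to the adjacent one.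

From this the forecaster reasoned that opposite charges on neighbouring atoms would place the reactant very high in energy. It reasoned that cancelling those charges would give the step a very large driving force. The forecaster thought that a shift of this sort should cost something, because the migrating carbon would have to detach partly before it could bond again. It argued that the driving force and the closeness of the two ring atoms should keep that cost down, so it expected a barrier on the low side for such a migration. The forecaster concluded that so large a release of energy should put the transition state early. It pictured the bond to nitrogen as stretched only somewhat, and it expected the new bond to carbon to be still long.

Now to the calculation, and we start with geometry. In the optimised structures, the path runs in one stage, and the saddle point has a single imaginary frequency of 808i cm-1. The bond that is given up starts as C6-N5 measuring 1.47 Å at the reactant end of the path. At the top of the path the calculation finds C6-N5 measuring 1.87 Å at the transition state. On this distance, the forecast of 1.95 Å for C6-N5 was 0.08 Å too long, which counts as a hit. The other changing bond appears there as C4-C6 measuring 2.14 Å. The forecast of 2.15 Å for C4-C6 was 0.01 Å too long, which counts as a hit. For reference, the finished bond shows up as C4-C6 measuring 1.52 Å at the product end of the path.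

Lengths are one way to look at the saddle point, and bond orders are another. A word on definitions: the charges are IAO charges and the bond orders are of Wiberg's kind, in the IAO basis, at B3LYP-D3(BJ)/def2-SVP. The computed saddle point carries a bond order of 0.44 for C6-N5 at the transition state and a bond order of 0.39 for C4-C6. Expressed as progress, C6-N5 has made 55% of its change in bond order, while C4-C6 has made 38% of its change in bond order. For the pair, the two forming and breaking bonds have made 47% of their change in bond order on average. As to where the saddle point lies along the path, the blind forecast that the transition state would be early does not hold: the saddle point is central.

What remains is the energy, and here a convention is needed: energies are given in electronic energy at ωB97M-V/def2-TZVP//B3LYP-D3(BJ)/def2-SVP in the gas phase, unless something else is named, and a barrier is counted from the minimum at the reactant end of the path. The two ends of the path are separated by a -56.0 kcal/mol reaction energy in electronic energy between the minima at the two ends of the path at ωB97M-V/def2-TZVP//B3LYP-D3(BJ)/def2-SVP in the gas phase. The height of the saddle point was evaluated with three functionals on the same geometries. One of them yields a barrier of 56.6 kcal/mol in electronic energy above the minimum at the reactant end of the path at B3LYP-D3(BJ)/def2-SVP in the gas phase. Another yields a barrier of 59.3 kcal/mol in electronic energy above the minimum at the reactant end of the path at M06-2X/def2-TZVP//B3LYP-D3(BJ)/def2-SVP in the gas phase. The third supplies a barrier of 58.4 kcal/mol in electronic energy above the minimum at the reactant end of the path at ωB97M-V/def2-TZVP//B3LYP-D3(BJ)/def2-SVP in the gas phase. Against that number, the blind forecast of 18.0 kcal/mol for the barrier in electronic energy above the minimum at the reactant end of the path at ωB97M-V/def2-TZVP//B3LYP-D3(BJ)/def2-SVP in the gas phase was 40.4 kcal/mol too low.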